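The ester group of `N#Cc1ccc([C@H]2C[C@@H:7]3[CH:3]=[CH:8][C@H:1]2[C:2](=O)[O:6]3)cc1` bridges two ring carbons, with its carbonyl carbon C2 bonded to C1 and its ring oxygen O6 bonded to C7, and a para-cyanophenyl group sits on the ring carbon next to C1. The whole step is `N#Cc1ccc([C@H]2C[C@@H:7]3[CH:3]=[CH:8][C@H:1]2[C:2](=O)[O:6]3)cc1>>O=[C:2]=[O:6].N#Cc1ccc([C@H]2C[CH:7]=[CH:3][CH:8]=[CH:1]2)cc1`. As drawn, from left to right, this step is a retro-Diels-Alder loss of carbon dioxide from the bicyclic adduct of a 2-pyrone and an alkene. The reactant is a bicyclic lactone in which three two-atom bridges join the bridgeheads C1 and C7: the ester bridge through C2 and O6, the alkene bridge through C3 and C8, and a saturated bridge made of the aryl-bearing carbon and a methylene carbon. The methylene carbon adjoins C7, and each bridgehead carries one hydrogen. Two molecules stand on the product side. The smaller, `O=[C:2]=[O:6]`, is carbon dioxide, built from C2, O6 and the carbonyl oxygen. The other, `N#Cc1ccc([C@@H]2[CH:1]=[CH:8][CH:3]=[CH:7]C2)cc1`, is a cyclohexadiene whose two saturated ring carbons are the methylene carbon and the carbon bearing the para-cyanophenyl group. Two bonds break, C1-C2 and C7-O6, and the product side holds no bond between atoms that are unbonded in the reactant. C1-C8 rises to a double bond, and C3-C7 rises to a double bond. C8-C3 drops to a single bond. O6-C2 rises to a double bond. C1 and C7 are stereocentres in the reactant and alkene carbons in the diene. Both reaction energies are taken between the separate, relaxed molecules of the two sides, the reactant side's energy being taken off the product side's; in this class one molecule becomes two; energies, geometries and harmonic frequencies alike come from B3LYP-D3(BJ)/def2-SVP, gas phase; free energies are for ideal gases at 298.15 K, each species at 1 atm. This step's reaction energy: -3.8 kcal/mol in electronic energy, -19.2 kcal/mol in free energy; the correction is -15.4 kcal/mol. By itself the entropy term is -13.1 kcal/mol: each of the two products has translation and rotation of its own, where the one reactant had a single share; the rest of the correction, -2.3 kcal/mol, is zero-point energy and thermal enthalpy. Across all classes, over 8,144 computed steps in which one molecule becomes two (none larger than 24 non-hydrogen atoms), -15.1 kcal/mol is the median correction, and from -17.1 kcal/mol to -13.3 kcal/mol lie four in five; where no class is known, take 15.1 kcal/mol off the electronic reaction energy and keep a margin of 2.0 kcal/mol. The margin is too narrow for some kinds of splitting, though, which take off about 18 kcal/mol. Narrowed to this class (384 counted steps) the median correction is -15.2 kcal/mol and four in five fall between -15.6 kcal/mol and -14.8 kcal/mol; the step told here stands inside that range. The finer rule puts the reaction energy in free energy of a further step of the class at its electronic reaction energy less 15.2 kcal/mol, margin 0.4 kcal/mol (how far that range reaches from its median); both margins are on the correction between the two kinds of energy, neither on the level's own error. The coarser rule, worked on this step, gives -18.9 kcal/mol where the calculation has -19.2 kcal/mol: 0.3 kcal/mol apart, inside the coarser rule's margin of 2.0 kcal/mol. Worked with the class's median, -3.8 kcal/mol less 15.2 kcal/mol comes to -19.0 kcal/mol, 0.2 kcal/mol from the computed -19.2 kcal/mol, inside the class's margin of 0.4 kcal/mol; of the two the class's rule lands nearer.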